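Question: for the fragmentation `[H]/N=[C:8](\[O:2]N)[N:1](C)[CH3:7]>>C[N:1]=[C:8]=N.N[O:2][CH3:7]`, say where along the path the transition state lies, how high the barrier is, and in what sequence the bonds change.

The reactant `[H]/N=[C:8](\[O:2]N)[N:1](C)[CH3:7]` has a central carbon, C8, that carries three heteroatoms. One is an imine nitrogen with a hydrogen on it. The second is the oxygen O2, which bears an amino group on its other side. The third is the nitrogen N1, which bears two methyl groups, and one of these is C7. The products are `C[N:1]=[C:8]=N` and `[CH3:7][O:2]N`. To get there, the methyl carbon has to change partners: C7-N1 breaks and C7-O2 forms. The oxygen has to let go of the central carbon: C8-O2 breaks. N1-C8 rises to a double bond, so that C8 ends up doubly bonded to both nitrogens. The reacting atoms N1, C8, O2 and C7 form a ring of four atoms at the transition state.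

The forecaster reasoned that passing a saturated methyl group between two heteroatoms across so small a ring should be costly. It reasoned that the amino group on the oxygen should make that oxygen a poorer nucleophile, so it expected a barrier above those of ordinary substitutions. On the sequence, the forecaster argued that the oxygen should start bonding to C7 while still attached to C8, because that attachment is what would position it. The lone pair regained by N1 would then push toward C8 and expel the oxygen, so C8-O2 was expected to change after C7-O2. From this the forecaster pictured a path in two stages, with methyl transfer expected in the opening stage and carbon-oxygen cleavage expected in the closing one. The forecaster judged the products and the reactant to be of like stability, so it expected a central transition state.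

Now the path itself, with two conventions set down beforehand. For the energies, what follows is electronic energy at B3LYP-D3(BJ)/def2-SVP in the gas phase wherever nothing else is named, with each barrier counted from the minimum at the reactant end of the path. For the bonds, by bond order is meant the Wiberg bond order in the IAO basis.

Look at the methyl carbon and its two heteroatom neighbours near the start of the stretch: at 3% of the stretch of the path in which the bonds change the electronic energy at B3LYP-D3(BJ)/def2-SVP in the gas phase is 44.9 kcal/mol above the minimum at the reactant end of the path, with C7-O2 at 2.29 Å (bond order 0.03), C7-N1 at 1.78 Å (0.89), C8-O2 at 1.38 Å (0.95).

The next thing to look at is the same three bonds at the top of the profile, where at 40% of that stretch the energy is 88.0 kcal/mol, with C7-O2 at 1.95 Å (bond order 0.41), C7-N1 at 2.20 Å (0.40), C8-O2 at 1.50 Å (0.75). The transition state comes at 40% of the stretch of the path in which the bonds change. As to its position, the blind forecast that the transition state would be central holds: judged by how far the bond changes have come, the transition state is central.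

The height of the climb comes out as an 88.0 kcal/mol barrier in electronic energy above the minimum at the reactant end of the path at B3LYP-D3(BJ)/def2-SVP in the gas phase. A single-point energy on the same geometry yields a 90.5 kcal/mol barrier in electronic energy above the minimum at the reactant end of the path at ωB97M-V/def2-TZVP//B3LYP-D3(BJ)/def2-SVP in the gas phase. The blind forecast of 42.0 kcal/mol for the barrier in electronic energy above the minimum at the reactant end of the path at B3LYP-D3(BJ)/def2-SVP in the gas phase was 46.0 kcal/mol too low.

What remains is the sequence of the bond changes. In the calculation, along the path C7-N1 changes before C8-O2. For the pair of bonds at the oxygen, the blind forecast that C7-O2 would change before C8-O2 along the path has the numbers leaning in its favour: they put C7-O2 ahead at the transition state, though not by enough on every measure for a firm call. On the shape of the profile, the forecast that the path would run in two stages does not hold: the path has a single stage.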